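`N#C[c:3]1[cH:5][cH:4]o[cH:8]1.C1CC1[CH:7]=[O:2]`

The ring first. I trace it through the reacting atoms: C8, C3, C5, C4, O2, C7, and back to C8. Six atoms, and that is the ring at the saddle point, in the endo shape.

Now the molecules. One partner is `N#C[c:3]1[cH:5][cH:4]o[cH:8]1`, a five-membered ring with one oxygen and a cyano group on C3. The other is `C1CC1[CH:7]=[O:2]`, an aldehyde that carries a cyclopropyl group on C7. The four carbons C8, C3, C5 and C4 come from the ring compound. C7 and O2 come from the aldehyde.

I go through the bonds one at a time. C8-C7 forms. C4-O2 forms. That makes two new bonds. C8-C3 drops to a single bond. C5-C4 drops to a single bond. C3-C5 rises to a double bond. C7-O2 drops to a single bond. The product is `N#C[C:3]1=[CH:5][C@H:4]2O[C@@H:8]1[C@@H:7](C1CC1)[O:2]2`, with two oxygen-containing bridges between C4 and C8.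

I fix the convention before any energy: barriers are counted from the separated molecules; unless something else is named they are given in electronic energy, in the gas phase, at B3LYP-D3(BJ)/def2-SVP. The saddle point and the minima on both sides were optimised at B3LYP-D3(BJ)/def2-SVP. Every other level is a single point on those structures.

My questions are plain. What does each other level do to the barrier of this step? How high is the barrier at each of them?

Shifts come before barriers. I keep the same functional and take the other basis set: in electronic energy in the gas phase, the change from B3LYP-D3(BJ)/def2-SVP to B3LYP-D3(BJ)/6-31G(d)//B3LYP-D3(BJ)/def2-SVP lowers the barrier, counted from the separated molecules, by 1.2 kcal/mol. Next level: in electronic energy in the gas phase, the change from B3LYP-D3(BJ)/def2-SVP to M06-2X/6-311+G(d,p)//B3LYP-D3(BJ)/def2-SVP raises the barrier, counted from the separated molecules, by 1.6 kcal/mol. Then the next: in electronic energy in the gas phase, the change from B3LYP-D3(BJ)/def2-SVP to ωB97M-V/def2-TZVP//B3LYP-D3(BJ)/def2-SVP raises the barrier, counted from the separated molecules, by 1.4 kcal/mol. And the remaining one: in electronic energy in the gas phase, the change from B3LYP-D3(BJ)/def2-SVP to ωB97X-D/def2-SVP//B3LYP-D3(BJ)/def2-SVP raises the barrier, counted from the separated molecules, by 1.2 kcal/mol.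

Now the barriers themselves, in the same order of levels. In the calculation, keeping the structures of the saddle point and of the minima on both sides as B3LYP-D3(BJ)/def2-SVP gave them, the barrier in electronic energy above the separated molecules in the gas phase is 27.3 kcal/mol at B3LYP-D3(BJ)/def2-SVP, 26.0 kcal/mol at B3LYP-D3(BJ)/6-31G(d), 28.9 kcal/mol at M06-2X/6-311+G(d,p), 28.7 kcal/mol at ωB97M-V/def2-TZVP and 28.5 kcal/mol at ωB97X-D/def2-SVP.

The reaction energies get their own pass. At the geometry's own level the step has a reaction energy in electronic energy between the separate, relaxed molecules of the two sides at B3LYP-D3(BJ)/def2-SVP in the gas phase that comes to 8.4 kcal/mol. With the other basis set I note a reaction energy in electronic energy between the separate, relaxed molecules of the two sides at B3LYP-D3(BJ)/6-31G(d)//B3LYP-D3(BJ)/def2-SVP in the gas phase that comes to 6.5 kcal/mol. The third level gives a reaction energy in electronic energy between the separate, relaxed molecules of the two sides at M06-2X/6-311+G(d,p)//B3LYP-D3(BJ)/def2-SVP in the gas phase that comes to 4.9 kcal/mol. The fourth yields a reaction energy in electronic energy between the separate, relaxed molecules of the two sides at ωB97M-V/def2-TZVP//B3LYP-D3(BJ)/def2-SVP in the gas phase that comes to 4.5 kcal/mol. For the fifth I write down a reaction energy in electronic energy between the separate, relaxed molecules of the two sides at ωB97X-D/def2-SVP//B3LYP-D3(BJ)/def2-SVP in the gas phase that comes to 4.2 kcal/mol.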